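The same two molecules, `COC[N:1]=[N+:9]=[N-:5]` and `CO[C:7](C)=[CH2:2]`, can join in two ways, and the paths part over which carbon meets which end of the nitrogen chain. In the first molecule, N1 carries the methoxymethyl group, N5 is the bare terminal nitrogen and N9 stands between them. In the second, C7 carries a methoxy group and a methyl group, while C2 is the methylene end of the double bond. On the substituted carbon at substituted nitrogen path, drawn as `COC[N:1]=[N+:9]=[N-:5].CO[C:7](C)=[CH2:2]>>COC[N:1]1[N:9]=[N:5][CH2:2][C@:7]1(C)OC`, N1-C7 and N5-C2 form. On the substituted carbon at terminal nitrogen path, drawn as `COC[N:1]=[N+:9]=[N-:5].CO[C:7](C)=[CH2:2]>>COC[N:1]1[N:9]=[N:5][C@:7](C)(OC)[CH2:2]1`, N1-C2 and N5-C7 form. Either pairing closes a five-membered ring of three nitrogens and two carbons, and on both paths C2-C7 drops to a single bond, as does N1-N9. In `COC[N:1]1[N:9]=[N:5][CH2:2][C@:7]1(C)OC`, C7 stands next to N1, and the methylene C2 is bonded to N5. In `COC[N:1]1[CH2:2][C@@:7](C)(OC)[N:5]=[N:9]1`, the two carbons have traded places: C2 is bonded to N1 and C7 to N5. Both drawn products have a double bond between N9 and N5.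

Throughout, by bond order is meant the Wiberg bond order in the IAO basis, by charge the IAO charge, at B3LYP-D3(BJ)/def2-SVP. Three questions are open. How far has each new bond come at its transition state? How high does each path reach from the shared starting point? And how do the charges on the reacting atoms differ between the two saddle points?

At each transition state the reacting atoms form a ring of five atoms. Take the pairing of C7 with N1 and of C2 with N5: the optimised structure has N1-C7 at 2.30 Å and N5-C2 at 2.02 Å at the transition state of the substituted carbon at substituted nitrogen path. The opposite pairing, of C2 with N1 and of C7 with N5, has N1-C2 at 2.12 Å and N5-C7 at 2.21 Å at the transition state of the substituted carbon at terminal nitrogen path.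

With the geometries in hand, the next matter is energy. Two quantities frame the comparison: where each path ends, and how high its saddle point stands. From here on, energies are given in electronic energy at ωB97M-V/def2-TZVP//B3LYP-D3(BJ)/def2-SVP in the gas phase and a barrier is counted from the separated molecules, unless something else is named. Setting the two ring products side by side, the reaction energy in electronic energy between the separate, relaxed molecules of the two sides at ωB97M-V/def2-TZVP//B3LYP-D3(BJ)/def2-SVP in the gas phase on the substituted carbon at terminal nitrogen path, -29.4 kcal/mol, and that on the substituted carbon at substituted nitrogen path, -30.2 kcal/mol, are about the same.

How high, then, is each saddle point above the shared zero? Going from the substituted carbon at terminal nitrogen path to the substituted carbon at substituted nitrogen path lowers the barrier in electronic energy above the separated molecules at ωB97M-V/def2-TZVP//B3LYP-D3(BJ)/def2-SVP in the gas phase by 5.2 kcal/mol, from 26.3 kcal/mol to 21.1 kcal/mol. Of the two routes, the substituted carbon at substituted nitrogen path is favoured over the substituted carbon at terminal nitrogen path, of the paths computed. Beside these values stands a second pair: the barrier in electronic energy above the separated molecules at B3LYP-D3(BJ)/def2-SVP in the gas phase on the substituted carbon at terminal nitrogen path, 18.8 kcal/mol, is higher than that on the substituted carbon at substituted nitrogen path, 13.8 kcal/mol.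

What sets the two transition states apart? The first thing to ask is where they lie along their paths. The transition state is early in both paths. Next comes the balance between the two new bonds on each path. Has one of them come further than its partner? At the transition state of the substituted carbon at substituted nitrogen path, N1-C7 is less advanced than N5-C2, and at the transition state of the substituted carbon at terminal nitrogen path, N1-C2 and N5-C7 are about equally far along.

The charges on the reacting atoms form the last contrast, beginning with the nitrogen that carries the methoxymethyl group. For this atom, the charge on N1 at the transition state of the substituted carbon at substituted nitrogen path, -0.29 e, is more negative than that at the transition state of the substituted carbon at terminal nitrogen path, -0.22 e. At the bare terminal nitrogen, the charge on N5 at the transition state of the substituted carbon at substituted nitrogen path, -0.18 e, is more positive than that at the transition state of the substituted carbon at terminal nitrogen path, -0.21 e. The two carbons of the former double bond complete the set: one saddle point has C7 with a charge of 0.27 e at the transition state of the substituted carbon at substituted nitrogen path and C2 with a charge of -0.34 e, the other has C7 with a charge of 0.20 e at the transition state of the substituted carbon at terminal nitrogen path and C2 with a charge of -0.28 e.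

Does the barrier go along with the charge on N1 in this pair?

In this pair the lower barrier in electronic energy above the separated molecules at ωB97M-V/def2-TZVP//B3LYP-D3(BJ)/def2-SVP in the gas phase goes with the more negative charge on N1 at the transition state.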